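Start with the drawing, and look at what sits on the reacting atoms: `[CH:2]#[N+:3][O-:8].COc1ccc(C[C:7]#[CH:4])cc1>>COc1ccc(C[c:7]2[o:8][n:3][cH:2][cH:4]2)cc1`. What do you see? C2 carries one hydrogen and a triple bond to N3, and N3 carries O8 with its negative charge. On the other partner, C4 carries one hydrogen, while C7 carries a methylene group that leads to a six-membered ring with a methoxy group on it. The step drawn here, read from left to right, is a 1,3-dipolar cycloaddition of a nitrile oxide to an alkyne. Which bonds are new? C2-C4 forms and O8-C7 forms. The product as drawn has a five-membered ring.

How high should this climb be? The forecaster reasoned that the methylene would insulate the alkyne from the ring. It reasoned that the alkyne would then behave like a simple alkyl-substituted one. The forecaster mistakenly judged this orientation, with O8 on the substituted C7, to be the electronically less favoured one, though nitrile oxides normally favour this orientation with terminal alkyl alkynes. It expected a barrier somewhat above that of the other orientation. It expected an exothermic reaction, since a ring with two new single bonds would replace the triple bond and the nitrile oxide.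

First the convention: unless something else is named, an energy here is an electronic energy at ωB97M-V/def2-TZVP on geometries from B3LYP-D3(BJ)/def2-SVP in the gas phase, and a barrier is counted from the separated molecules. The climb comes out as a 15.3 kcal/mol barrier in electronic energy above the separated molecules at ωB97M-V/def2-TZVP//B3LYP-D3(BJ)/def2-SVP in the gas phase. The blind forecast of 16.0 kcal/mol for the barrier in electronic energy above the separated molecules at ωB97M-V/def2-TZVP//B3LYP-D3(BJ)/def2-SVP in the gas phase was 0.7 kcal/mol too high, which counts as a hit.

What else can you quote for the same saddle point? Next on the ladder stands a 16.2 kcal/mol barrier in electronic energy with zero-point energy above the separated molecules at ωB97M-V/def2-TZVP//B3LYP-D3(BJ)/def2-SVP in the gas phase. Enthalpy comes next, with a 15.5 kcal/mol barrier in enthalpy above the separated molecules at ωB97M-V/def2-TZVP//B3LYP-D3(BJ)/def2-SVP in the gas phase. Free energy brings a 25.9 kcal/mol barrier in free energy (harmonic, 1 atm) above the separated molecules at ωB97M-V/def2-TZVP//B3LYP-D3(BJ)/def2-SVP in the gas phase. A different treatment of the low modes brings a 27.1 kcal/mol barrier in free energy (low modes after Grimme, 1 atm) above the separated molecules at ωB97M-V/def2-TZVP//B3LYP-D3(BJ)/def2-SVP in the gas phase.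

What is a standard state? For a dissolved species it is the reference concentration at which its free energy is quoted. On that reference you find a 24.1 kcal/mol barrier in free energy (harmonic, 1 M) above the separated molecules at ωB97M-V/def2-TZVP//B3LYP-D3(BJ)/def2-SVP in the gas phase. The low modes treated as before give a 25.2 kcal/mol barrier in free energy (low modes after Grimme, 1 M) above the separated molecules at ωB97M-V/def2-TZVP//B3LYP-D3(BJ)/def2-SVP in the gas phase.

And where does the count start? The calculation also has a 17.8 kcal/mol barrier in electronic energy above the complex of the two partners at ωB97M-V/def2-TZVP//B3LYP-D3(BJ)/def2-SVP in the gas phase. In free energy, the same zero carries a 20.1 kcal/mol barrier in free energy (low modes after Grimme, 1 M) above the complex of the two partners at ωB97M-V/def2-TZVP//B3LYP-D3(BJ)/def2-SVP in the gas phase. Counted from the complex of the two partners the barrier in electronic energy at B3LYP-D3(BJ)/def2-SVP in the gas phase is 3.7 kcal/mol higher than counted from the separated molecules. Keep basis-set superposition in mind: with a double-zeta basis, partners that sit close use each other's basis functions, so the complex and the saddle point both come out a few kcal/mol too low relative to the separated molecules.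

Where does the step lead? The path has a -84.5 kcal/mol reaction energy in electronic energy between the minima at the two ends of the path at ωB97M-V/def2-TZVP//B3LYP-D3(BJ)/def2-SVP in the gas phase. It also has a -80.6 kcal/mol reaction energy in electronic energy between the minima at the two ends of the path at B3LYP-D3(BJ)/def2-SVP in the gas phase. The step also shows a -87.1 kcal/mol reaction energy in electronic energy between the separate, relaxed molecules of the two sides at ωB97M-V/def2-TZVP//B3LYP-D3(BJ)/def2-SVP in the gas phase. The blind forecast of -71.0 kcal/mol for the reaction energy in electronic energy between the separate, relaxed molecules of the two sides at ωB97M-V/def2-TZVP//B3LYP-D3(BJ)/def2-SVP in the gas phase was 16.1 kcal/mol too high.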